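`C[C@H]1[NH:2][C@H:1]1[CH2:7][CH:8]=[O:3]`

Four bonds are made or broken as drawn in this fragmentation. N2-H8 forms. C8-H8 breaks, N2-C1 breaks, and C7-C8 breaks. The reactant `C[C@H]1[NH:2][C@H:1]1[CH2:7][CH:8]=[O:3]` carries a three-membered ring of two carbons and the nitrogen N2; the ring carbon C1 bears a methylene group, C7, which in turn holds the aldehyde carbon C8 with its hydrogen H8 and its oxygen O3. With labels on the reacting atoms the whole step is `C[C@H]1[NH:2][C@H:1]1[CH2:7][CH:8]=[O:3]>>[O+:3]#[C-:8].C[C@@H]([NH2:2])[CH:1]=[CH2:7]`. The aldehyde hydrogen H8 passes to N2, and the ring opens at N2-C1. C7 is released from C8, so that C1-C7 rises to a double bond in the allylic amine `C=C[C@@H](C)N`. The carbon-oxygen unit C8-O3 departs as carbon monoxide, `[C-]#[O+]`. At the saddle point, five of the six named atoms form a ring, and one bond that changes lies outside that ring.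

The saddle point and the minima on both sides of it were optimised at B3LYP-D3(BJ)/def2-SVP in the gas phase; every other level discussed here is a single point on those geometries. A case of this kind raises two plain questions for a reviewer. How high is the barrier to a step that reorganises so many bonds at once? And how far does the number quoted for it depend on the level named beside it? A convention has to be fixed beforehand: unless something else is named, an energy here is an electronic energy at B3LYP-D3(BJ)/def2-SVP in the gas phase, and a barrier is counted from the minimum at the reactant end of the path.

Taken through the levels in turn, on the geometries optimised at B3LYP-D3(BJ)/def2-SVP, the saddle point's and those of the minima on both sides, the barrier in electronic energy above the minimum at the reactant end of the path in the gas phase comes to 51.4 kcal/mol at B3LYP-D3(BJ)/def2-SVP, 52.6 kcal/mol at B3LYP/def2-SVP, 60.2 kcal/mol at M06-2X/def2-TZVP and 58.5 kcal/mol at ωB97M-V/def2-TZVP.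

The energy balance between the two ends of the path is a separate matter. The geometry's own level yields a -2.6 kcal/mol reaction energy in electronic energy between the minima at the two ends of the path at B3LYP-D3(BJ)/def2-SVP in the gas phase. The second entry is a -2.3 kcal/mol reaction energy in electronic energy between the minima at the two ends of the path at B3LYP/def2-SVP//B3LYP-D3(BJ)/def2-SVP in the gas phase. Next stands a -5.1 kcal/mol reaction energy in electronic energy between the minima at the two ends of the path at M06-2X/def2-TZVP//B3LYP-D3(BJ)/def2-SVP in the gas phase. The fourth entry is a -7.3 kcal/mol reaction energy in electronic energy between the minima at the two ends of the path at ωB97M-V/def2-TZVP//B3LYP-D3(BJ)/def2-SVP in the gas phase.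

What remains is the difference of each barrier from the reference value, in the same order of levels. For the first comparison, set against B3LYP-D3(BJ)/def2-SVP, B3LYP/def2-SVP//B3LYP-D3(BJ)/def2-SVP raises the barrier, counted from the minimum at the reactant end of the path, by 1.2 kcal/mol, both in electronic energy in the gas phase. For the second, set against B3LYP-D3(BJ)/def2-SVP, M06-2X/def2-TZVP//B3LYP-D3(BJ)/def2-SVP raises the barrier, counted from the minimum at the reactant end of the path, by 8.7 kcal/mol, both in electronic energy in the gas phase. For the third, set against B3LYP-D3(BJ)/def2-SVP, ωB97M-V/def2-TZVP//B3LYP-D3(BJ)/def2-SVP raises the barrier, counted from the minimum at the reactant end of the path, by 7.1 kcal/mol, both in electronic energy in the gas phase.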